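The same two molecules stand at the fork, `N=C(N)N` and `C=C(C)C`, and what differs is which of their atoms meet. The two labelled equations need reading with care, one at a time.

Channel 2 is `N=[C:1]([NH2:2])[NH2:3].C[C:7](C)=[CH2:10]>>N=[C:1]=[NH:2].C[CH:7](C)[CH2:10][NH2:3]`. Two bonds form, C7-H2 and C10-N3. Two bonds break, N2-H2 and C1-N3. The product side holds two molecules, `N=C=N` and `CC(C)CN`: an amino group and a hydrogen have left the one reactant and now sit on the two carbons of what was the double bond of the other. The reacting atoms form a ring of six atoms at the saddle point.

Channel 1 is `N[C:1](N)=[NH:6].C[C:7](C)=[CH2:10]>>C[C:7]1(C)[NH:6][C:1](N)(N)[CH2:10]1`. Here nothing breaks as drawn. C10-C1 forms and C7-N6 forms, C7-C10 drops to a single bond, and C1-N6 drops to a single bond as well. The product is one molecule, `CC1(C)CC(N)(N)N1`, and the reacting atoms form a ring of four atoms at the saddle point.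

What has to be known? How far has each changing bond come at each saddle point? How high does each saddle point stand? And which of the two product sides is higher in energy?

Distances are the plainest evidence. The optimised saddle point of channel 2 has C7-H2 at 1.27 Å and C10-N3 at 1.97 Å and N2-H2 at 1.46 Å and C1-N3 at 1.47 Å at the transition state of channel 2. A length alone says nothing about the share of a change, and a measure must be named: bond orders are Wiberg bond orders in the IAO basis, at B3LYP-D3(BJ)/def2-SVP on the data set's geometries. On the hydrogen handed over in channel 2: N2-H2 has made 62% of its change in bond order at the transition state of channel 2, and C7-H2 has made 57% of its change in bond order. On the amino group that changes its carbon: C10-N3 has made 49% of its change in bond order, and C1-N3 has made 16% of its change in bond order. How does C1-N3 stand against the other three? At the transition state of channel 2, C7-H2 is further along than C1-N3; C10-N3 is further along than C1-N3 at the transition state of channel 2. At the transition state of channel 2, N2-H2 is further along than C1-N3.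

Now channel 1, with its two new bonds. Its saddle point shows C10-C1 at 2.51 Å and C7-N6 at 1.67 Å at the transition state of channel 1. In shares of change, C7-N6 has made 72% of its change in bond order, and C10-C1 has made 13% of its change in bond order. Set side by side, at the transition state of channel 1, C10-C1 is less advanced than C7-N6. Where does each saddle point lie between its two sides? By the calculation, the transition state is central in both channels.

Heights come next, and a sceptic asks for the convention before any of them: barriers are counted from the separate reactants, each as the data set optimised it on its own; unless something else is named they are given in electronic energy, in the gas phase, at B3LYP-D3/TZVP. The energies are the RGD1 data set's own, at B3LYP-D3/TZVP; the set assigned each saddle point to its reaction with a trained classifier and reports no path followed from any of them at a DFT level; bond orders and charges are ours, at B3LYP-D3(BJ)/def2-SVP on the data set's geometries.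

With that fixed, how do the two saddle points compare? In the computed energies, from channel 1 to channel 2 the barrier in electronic energy at B3LYP-D3/TZVP in the gas phase (above the separate reactants, each as the data set optimised it on its own) goes down by 3.1 kcal/mol, from 57.2 kcal/mol to 54.1 kcal/mol. The verdict on the fork: channel 2 has the lower barrier of the two channels told here.

One question is left, the product sides. For these, the reaction energy in electronic energy at B3LYP-D3/TZVP in the gas phase (between the molecules of the two sides, each as the data set optimised it on its own) on channel 2, 8.7 kcal/mol, is higher than that on channel 1, 6.1 kcal/mol. A second calculation, at the more reliable ωB97M-V/def2-TZVP//B3LYP-D3(BJ)/def2-SVP and with each molecule at its lowest located minimum, gives barriers of 53.5 kcal/mol in place of 57.2 kcal/mol and 56.9 kcal/mol in place of 54.1 kcal/mol. By those values the one that had 57.2 kcal/mol has the lower barrier, the reverse of the order found above.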